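Notes on this one, for later. On seeing `CC(=O)[N-:2]/[N+:7](C)=[N:5]/C.c1coc([C:9]#[CH:4])c1>>CC(=O)[N:2]1[N:7](C)[N:5](C)[C:9](c2ccco2)=[CH:4]1`, the forecaster thought of an azimine-type dipole and a terminal alkyne with a furyl ring on it.

As drawn, from left to right, this step is a 1,3-dipolar cycloaddition of an azimine to an alkyne.

Partner A is `C/[N:5]=[N+:7](\C)[N-:2]C(C)=O`, which bears N2, N5 and N7, and partner B is `[CH:4]#[C:9]c1ccco1`, which bears C4 and C9.

Reading the drawing: N2 carries the acetyl group and the formal negative charge, N7 carries a methyl group and the formal positive charge, and N5 carries a methyl group as well. C9 bears the furan ring, and C4 is the terminal alkyne carbon with its hydrogen. N5-C9 and N2-C4 form in this step. In the product as drawn, N5-N7 is a single bond and C9-C4 is a double bond. The new ring of the product has five members, three of them nitrogens.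

The forecaster reasoned that azimines would be electron-rich dipoles with a small gap between filled and empty levels, and it thought they would react readily with alkynes. It expected the furyl group to keep the alkyne polarizable enough for good overlap. The acetyl group on N2 should draw off some of the negative charge and should raise the barrier a little. Loss of the alkyne's linearity and of the dipole's conjugation should also cost something. The forecaster judged that these effects would partly offset one another.

For the geometry, the forecaster reasoned that N2-C4 would be the shorter forming bond because the terminal carbon of an aryl alkyne should be the more polarizable end. It reasoned that N5-C9 would stay the longer one, since it joined two substituted atoms. The forecaster concluded that the transition state would be early, with both distances well above final single bonds and the alkyne only moderately bent. It also expected the two new sigma bonds to release a lot of energy.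

On to the calculation, starting with the geometry. The transition state has an N5-C9 distance of 2.35 Å at the transition state, and the forecast of 2.35 Å for N5-C9 was exactly right, which counts as a hit. Next comes an N2-C4 distance of 2.00 Å. The forecast of 2.15 Å for N2-C4 was 0.15 Å too long, which counts as a hit. For scale, the finished ring has an N5-C9 distance of 1.43 Å at the product end of the path and an N2-C4 distance of 1.40 Å.

Now the height of the climb. What follows is electronic energy at ωB97M-V/def2-TZVP on geometries from B3LYP-D3(BJ)/def2-SVP in the gas phase wherever nothing else is named, with each barrier counted from the complex of the two partners. Starting from the separated molecules, the calculation has a 6.0 kcal/mol barrier in electronic energy above the separated molecules at B3LYP-D3(BJ)/def2-SVP in the gas phase. The main figure for this step is a 20.3 kcal/mol barrier in electronic energy above the complex of the two partners at ωB97M-V/def2-TZVP//B3LYP-D3(BJ)/def2-SVP in the gas phase. The blind forecast of 17.0 kcal/mol for the barrier in electronic energy above the complex of the two partners at ωB97M-V/def2-TZVP//B3LYP-D3(BJ)/def2-SVP in the gas phase was 3.3 kcal/mol too low.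

Across the whole step there is a reaction energy in electronic energy between the minima at the two ends of the path at ωB97M-V/def2-TZVP//B3LYP-D3(BJ)/def2-SVP in the gas phase that comes to -55.7 kcal/mol.

What does it cost to bring the partners into shape? The electronic distortion energy of partner A at B3LYP-D3(BJ)/def2-SVP in the gas phase, 6.7 kcal/mol, is smaller than that of partner B, 9.5 kcal/mol. Against that cost stands an electronic interaction energy of -10.3 kcal/mol between the two distorted partners at the transition state at B3LYP-D3(BJ)/def2-SVP in the gas phase. On the frontier orbitals, the gap from the HOMO of partner B to the LUMO of partner A at B3LYP-D3(BJ)/def2-SVP, 4.1 eV, is smaller than the gap from the HOMO of partner A to the LUMO of partner B at B3LYP-D3(BJ)/def2-SVP, 5.5 eV.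

A note before charges and bond orders: charges are IAO charges and bond orders are Wiberg bond orders in the IAO basis, at B3LYP-D3(BJ)/def2-SVP. Partner A has given up 0.07 e of charge at the transition state, and partner B has taken up 0.07 e of charge at the transition state. The forming bonds show a bond order of 0.24 for N5-C9 at the transition state and a bond order of 0.39 for N2-C4. Inside the partners, the two drawn multiple bonds show a bond order of 1.42 for N5-N7 and a bond order of 2.40 for C9-C4.

How far have the bonds come? N5-C9 has made 23% of its change in bond order, and N2-C4 has made 36% of its change in bond order. On average the two forming bonds stand at 29% of their change in bond order, with a synchronicity of 0.78 at the transition state. Along the path the bonds change in one stage.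

Where on the path does this point lie? The blind forecast that the transition state would be early holds: this is an early transition state.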